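Notes to self. The forecaster saw the structures, the bonds that change, the level and the medium, and it saw no number of the calculation. The step as drawn: `n1c2c(O)ccc(C[N:9]3Cc4n(c(nn4)C(F)(F)F)CC3)c2ccc1.Fc1ccc([CH2:7][Br:1])cc1>>Oc1ccc(C[N@+:9]2([CH2:7]c3ccc(F)cc3)CCn3c(nnc3C(F)(F)F)C2)c2cccnc12.[Br-:1]`. The change drawn is a substitution of halide by a tertiary amine.

Reading the drawing: N9 is the ring nitrogen of the substrate, joined to three carbons, and it sits in a ring fused to a triazole that bears the trifluoromethyl group. C7 is the methylene carbon of the fluorobenzyl bromide, bonded to Br1, with the fluorine para to it on the ring. N9-C7 forms and C7-Br1 breaks. The products are a cation with four carbons on N9 and a bromide anion.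

The forecaster reasoned that charges separate in this step and that separating them would cost energy. It thought the transition state should come late, with much of the C7-Br1 stretching done. The forecaster argued that the benzylic position and bromide as leaving group should help. The para fluorine should have little net effect. The forecaster judged that N9 would be a fairly hindered nucleophile. It also reasoned that the electron-poor triazole would reduce the nucleophilicity of N9. It thought weak contacts between that framework and the departing bromide could help a little. It expected the stabilisation of the bound partners to be partly lost at the saddle point. The forecaster reasoned from these effects to a single figure for the barrier. For the geometry it expected C7-Br1 to have stretched well beyond its normal length. It expected the forming N9-C7 bond to be fairly advanced but longer than a finished bond.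

Now the calculation. The neural network potential OrbMol v2 provided the structures and energies. The scale is gas-phase electronic energy, from the two partners' complex, save where noted.

The calculation returns a 34.7 kcal/mol barrier. The blind forecast of 22.0 kcal/mol for the barrier turned out 12.7 kcal/mol too low. One starting conformer stands behind the barrier.

GFN2-xTB provided charges and Wiberg bond orders. Across the three reacting atoms the saddle point shows an angle N9-C7-Br1 of 158° at the saddle. On the two partners, the substrate has given up charge at the saddle point, and the fluorobenzyl bromide has taken up charge at the transition state. The saddle point carries an N9-C7 bond order of 0.36 at the transition state and a C7-Br1 bond order of 0.44.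

Take the forming bond. The product has N9-C7 measuring 1.53 Å at the product end of the path, and the saddle point has N9-C7 at 1.95 Å at the saddle point. The guess of 2.05 Å for N9-C7 proved 0.10 Å too long.

Now the bond to bromine. The reactant has a C7-Br1 separation of 1.96 Å at the reactant end, and the saddle point has C7-Br1 measuring 2.61 Å in the transition state. The forecast of 2.50 Å for C7-Br1 proved 0.11 Å too short. The potential was trained to match ωB97M-V/def2-TZVPD.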